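`C/[N:7]=[CH:1]/[C:5]#[N:3].[CH:8]#[CH:2]`

N7-C2 and C8-N3 are the two bonds I have to make in `C/[N:7]=[CH:1]/[C:5]#[N:3].[CH:8]#[CH:2]>>C[N:7]1[CH:2]=[CH:8][N:3]=[C:5]=[CH:1]1`. No bond has to break as drawn. C2-C8 goes from triple to double. N3-C5 goes from triple to double too. C1-C5 rises to a double bond. N7-C1 drops to a single bond. Now I check the product, `C[N:7]1[CH:1]=[C:5]=[N:3][CH:8]=[CH:2]1`. Its ring holds N7, C2, C8, N3, C5 and C1, and the methyl group stays on N7. The chain of `C/[N:7]=[CH:1]/[C:5]#[N:3]` runs from N7 through C1 and C5 to N3. The two carbons of `C#C` bridge its ends, so a ring closes. I commit to that picture.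

At the saddle point the reacting atoms form a ring of six atoms. I take that saddle point and the minima on both sides as optimised at B3LYP-D3(BJ)/def2-SVP. Two questions are open. How high is this step? And how far does the number differ from level to level on those structures?

Unless something else is named, an energy here is an electronic energy at B3LYP-D3(BJ)/def2-SVP in the gas phase, and a barrier is counted from the separated molecules. For this step the calculation gives a 37.8 kcal/mol barrier in electronic energy above the separated molecules at B3LYP-D3(BJ)/def2-SVP in the gas phase. I keep the structures and move on to single points. The first single point yields a 43.0 kcal/mol barrier in electronic energy above the separated molecules at B3LYP/def2-SVP//B3LYP-D3(BJ)/def2-SVP in the gas phase. The second returns a 47.2 kcal/mol barrier in electronic energy above the separated molecules at M06-2X/def2-TZVP//B3LYP-D3(BJ)/def2-SVP in the gas phase.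

Now I set each of these against the level of the geometry, in the same order. How large is each shift, and which way does it go? Going from B3LYP-D3(BJ)/def2-SVP to B3LYP/def2-SVP//B3LYP-D3(BJ)/def2-SVP, in electronic energy in the gas phase, raises the barrier, counted from the separated molecules, by 5.2 kcal/mol. Then, going from B3LYP-D3(BJ)/def2-SVP to M06-2X/def2-TZVP//B3LYP-D3(BJ)/def2-SVP, in electronic energy in the gas phase, raises the barrier, counted from the separated molecules, by 9.4 kcal/mol.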